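A: The one bond to be made in `COc1cn(C)[c:6]([N:7]=[N+:4]=[N-:5])[n:1]1>>COc1cn(C)[c:6]2[n:7][n:4][n:5][n:1]12` is N1-N5, from the ring nitrogen N1 to the end nitrogen N5 of the azide group. No bond has to be broken outright.

B: How are N1 and N5 connected in the reactant?

A: Through the chain as drawn. The reactant `COc1cn(C)[c:6]([N:7]=[N+:4]=[N-:5])[n:1]1` has one five-membered ring with two ring nitrogens. N1 is one of them and is bonded to C6; the other bears the methyl group and is bonded to C6 as well. The methoxy group stands on the ring carbon beside N1. C6 carries the azide group, which runs N7, N4, N5, with a formal positive charge on N4 and a formal negative charge on N5.

B: And the other side of the arrow?

A: The product `COc1cn(C)[c:6]2[n:7][n:4][n:5][n:1]12` keeps that ring and has a second five-membered ring fused to it. The atoms of the new ring are N1, C6, N7, N4 and N5. C6-N7 and N4-N5 are bonds in both drawings. As drawn, from left to right, this step is an azide-tetrazole ring closure.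

B: Then what is open? How high does the path climb, where on it does the transition state lie, and does the path stop at an intermediate? Where does the product end stand against the reactant end?

A: Each of those has its answer along the path, and we can walk it from the reactant end to the product end. Energies are given in electronic energy at B3LYP-D3(BJ)/def2-SVP in the gas phase, unless something else is named, and a barrier is counted from the minimum at the reactant end of the path. The bond orders are of Wiberg's kind, in the IAO basis and the charges are IAO charges.

B: What is there to look at in the molecule on the way?

A: The contact between N1 and N5, the one bond the new ring needs. Watch N1-N5: 49% into the stretch of the path in which the bonds change, the electronic energy at B3LYP-D3(BJ)/def2-SVP in the gas phase stands at 27.3 kcal/mol above the minimum at the reactant end of the path; N1-N5 is 1.94 Å long (bond order 0.46).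

B: Where does the transition state lie, then?

A: The transition state lies at 56% of the stretch of the path in which the bonds change. Judged by how far the bond changes have come, the transition state is central.

B: And how high is it?

A: The climb comes out as a barrier of 27.6 kcal/mol in electronic energy above the minimum at the reactant end of the path at B3LYP-D3(BJ)/def2-SVP in the gas phase. Beside it stands a barrier of 25.4 kcal/mol in electronic energy above the minimum at the reactant end of the path at ωB97M-V/def2-TZVP//B3LYP-D3(BJ)/def2-SVP in the gas phase.

B: Does the path break into separate parts, with an intermediate between them?

A: The path runs in one stage.

B: At which place on the path is the new bond midway?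

A: N1-N5 is half changed at 58% of the stretch of the path in which the bonds change.

B: What should the eye go to next, past the transition state?

A: The same contact again, the bond that closes the ring. Stay with N1-N5: 76% into the stretch of the path in which the bonds change, the electronic energy at B3LYP-D3(BJ)/def2-SVP in the gas phase stands at 25.1 kcal/mol above the minimum at the reactant end of the path; N1-N5 is 1.64 Å long (bond order 0.83). At 76% of that stretch the path is not yet at its end: the energy there lies 9.7 kcal/mol above the minimum at the product end of the path. The calculation gives a 15.4 kcal/mol reaction energy in electronic energy between the minima at the two ends of the path at B3LYP-D3(BJ)/def2-SVP in the gas phase.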